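The reaction is `[H]/N=[C:3](/N/[CH:2]=[C:8](\C)N)[NH2:7]>>[H]/N=[C:3]1/N[C@H:2]1[C:8](C)(N)[NH2:7]`, and a good deal can be read off the structures as drawn. In the reactant `[H]/N=[C:3](/N/[CH:2]=[C:8](\C)N)[NH2:7]`, C3 carries three nitrogen atoms: an imino nitrogen, the amino group N7, and the nitrogen that links it to C2. C2 bears one hydrogen and is doubly bonded to C8, which carries a methyl group and an amino group of its own. In the product `[H]/N=[C:3]1/N[C@H:2]1[C:8](C)(N)[NH2:7]`, C3, the linking nitrogen and C2 make up a three-membered ring, and C8 is a saturated carbon bearing the methyl group and two amino groups. Four changes connect the two drawings. C3-C2 forms, and this closes the small ring. C8-N7 forms. C3-N7 breaks. C8-C2 drops to a single bond. The reacting atoms C2, C3, N7 and C8 make a ring of four atoms at the transition state, so the amino group passes from one carbon to the other across the new linkage.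

What would one expect from these structures alone? The forecaster reasoned that C2 would attack C3 under the push of the amino group on C8. It reasoned that C3 would then become tetrahedral and expel N7 as a leaving group. The forecaster pictured C8 as an iminium-like centre at that moment, and it thought that N7 would reattach there only afterwards. The path was therefore expected to show ring closure with loss of the amine, then recombination at C8. The forecaster argued that the product would give up two delocalized units for a small ring and a geminal diamine, so the transition state should look like the product. The forecaster judged that closing a small ring at a weakly electrophilic carbon should be costly, and that the cleavage of the bond to N7 should add to the cost.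

Two conventions are needed for following the path. On the energies, the level is B3LYP-D3(BJ)/def2-SVP in the gas phase and the energies are given in electronic energy, unless something else is named; a barrier is counted from the minimum at the reactant end of the path. On the bonds, by bond order is meant the Wiberg bond order in the IAO basis, by charge the IAO charge.

The place to look at in the molecule is the four-membered ring of reacting atoms at the top of the path, where N7 stands between its old carbon and its new one. There, 57% into the stretch of the path in which the bonds change, the electronic energy at B3LYP-D3(BJ)/def2-SVP in the gas phase stands at 85.3 kcal/mol above the minimum at the reactant end of the path; C3-C2 is 2.00 Å long (bond order 0.28), C8-N7 is 1.59 Å long (0.79), C3-N7 is 1.68 Å long (0.65). The calculation gives an 85.3 kcal/mol barrier in electronic energy above the minimum at the reactant end of the path at B3LYP-D3(BJ)/def2-SVP in the gas phase. A single-point treatment on the same geometries gives an 84.2 kcal/mol barrier in electronic energy above the minimum at the reactant end of the path at ωB97M-V/def2-TZVP//B3LYP-D3(BJ)/def2-SVP in the gas phase. On the height of the barrier: the blind forecast of 55.0 kcal/mol for the barrier in electronic energy above the minimum at the reactant end of the path at B3LYP-D3(BJ)/def2-SVP in the gas phase came out 30.3 kcal/mol too low. On the position of the saddle point: the blind forecast that the transition state would be late does not hold: judged by how far the bond changes have come, the transition state is central.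

Next comes the question of sequence among the bonds. For the two forming bonds the calculation gives a clear answer: along the path C8-N7 changes before C3-C2. The forecast that the small ring would close before N7 attached to C8 therefore does not hold. On the two bonds to N7: the blind forecast that C3-N7 would change before C8-N7 along the path has the numbers leaning against it: they put C8-N7 ahead, though not by enough on every measure for a firm call. On the shape of the path: the forecast that the path would run in two stages does not hold: the path runs in one stage.

What remains to inspect is the product end, where the three-membered ring is in place and N7 sits on C8. At that end, 100% into the stretch of the path in which the bonds change, the electronic energy at B3LYP-D3(BJ)/def2-SVP in the gas phase stands at 53.8 kcal/mol above the minimum at the reactant end of the path; C3-C2 is 1.59 Å long (bond order 0.86), C8-N7 is 1.47 Å long (0.98), C3-N7 is 2.35 Å long (0.05).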